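A sceptic asks what a quoted barrier is a barrier of, so the structures come before any number. The reaction as drawn is `N#Cc1cnc(-c2nc(CC(=O)NCc3ccccc3)cs2)[c:3]([O-:8])c1.C=C[CH2:6][Br:1]>>C=C[CH2:6][O:8][c:3]1cc(C#N)cnc1-c1nc(CC(=O)NCc2ccccc2)cs1.[Br-:1]`. In the substrate, O8 bears the formal negative charge and sits on C3, a carbon of a pyridine ring. The ring carbon next to C3 carries a thiazole ring, and the cyano group stands elsewhere on the pyridine ring. In the allyl bromide, C6 is a methylene carbon that bears Br1 on one side and a vinyl group on the other. The drawn products require that O8-C6 forms and that C6-Br1 breaks, and Br1 appears as bromide. In kind, the step is an SN2 attack on an alkyl halide by an aryloxide.

Does this one saddle point carry one barrier? Which kind of energy does a quoted value belong to, and from which zero is it counted? A convention has to be named for any value to mean something: barriers count from the separated molecules, in gas-phase electronic energy, except where stated. The neural network potential OrbMol v2 produced energies and geometries. On that footing the step has a barrier of 8.6 kcal/mol, in electronic energy, above the separated molecules. A single initial conformer lies behind the barrier.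

What must be known about the kind of energy? The treatment of low modes after Grimme gives each vibration an entropy between that of a harmonic oscillator and that of a free rotor, closer to the rotor the softer the vibration, while zero-point energy and enthalpy stay harmonic. With that treatment in place, the calculation assigns the step a barrier of 22.7 kcal/mol, in free energy (low modes treated after Grimme, at 298 K and 1 atm), above the separate molecules. Set beside the bare electronic value, free energy instead of electronic energy lifts the barrier measured from the separate molecules by 14.1 kcal/mol.

What remains to be asked is the zero. What does the count come to when it begins with the substrate and the allyl bromide in contact? In electronic energy the step then has a barrier of 18.4 kcal/mol, in electronic energy, above the partners' complex. From the complex of the two partners the electronic barrier is 9.8 kcal/mol higher than from the isolated molecules. The same question, put in free energy, brings a barrier of 19.2 kcal/mol, in free energy, above the two partners' complex. The potential imitates ωB97M-V with def2-TZVPD.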